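The forecaster saw the two drawn sides of the step, the list of bonds that change, the level and the medium; it saw no length, no bond order and no energy from the calculation. The reactant is `C=[C:5](/[N:4]=[C:6](/N)[OH:7])[CH:8](C)C`. In it the hydroxyl hydrogen H7 is bonded to O7, O7 to C6, C6 to N4, N4 to C5, and C5 carries the isopropyl carbon C8. The products are propane, `C[CH2:8]C`, and the cumulene `C=[C:5]=[N:4][C:6](N)=[O:7]`. Reading one side against the other, O7-H7 breaks, C8-C5 breaks, and C8-H7 forms. In the drawn structures C6-O7 rises to a double bond, C6-N4 drops to a single bond, and C5-N4 rises to a double bond. The reacting atoms H7, O7, C6, N4, C5 and C8 close a ring of six atoms at the transition state.

From this picture the forecaster reasoned that H7 would migrate from O7 to C8 within the ring while the link between C5 and C8 stretched. The forecaster argued that the barrier should carry the cost of cleaving a carbon-carbon single bond and of creating a cumulated product. It reasoned that the new bond from carbon to hydrogen and the change of the hydroxyl-bearing carbon into a carbonyl carbon would repay part of this cost. The forecaster thought that the amino group on C6 would support the developing carbonyl group, and that this should take something off the barrier. For the geometry, the forecaster pictured the hydrogen roughly midway in its transfer. It expected the hydrogen to lie somewhat closer to oxygen than to carbon. The forecaster judged that the hydrogen transfer and the carbon-carbon cleavage would both be about midway, and it concluded that the transition state should be called central.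

The optimised saddle point is characterised by a single imaginary frequency of 1320i cm-1, and the path runs in one stage. The motion along that mode can be divided among the three bonds that form or break: of the stretching of the three forming and breaking bonds in the imaginary mode, O7-H7 makes up 55%, and of the stretching of the three forming and breaking bonds in the imaginary mode, C8-H7 makes up 44%. For the carbon-carbon bond, of the stretching of the three forming and breaking bonds in the imaginary mode, C8-C5 makes up 1%.

The geometry comes next, beginning with the bond that H7 leaves. The starting minimum has O7-H7 at 0.98 Å at the reactant end of the path. The saddle point has O7-H7 at 1.33 Å at the transition state. For this distance, the forecast of 1.20 Å for O7-H7 came out 0.13 Å too short, which counts as a hit. The other side of the transfer is the new bond to the isopropyl carbon, and the optimised structure shows C8-H7 at 1.32 Å. The forecast of 1.40 Å for C8-H7 came out 0.08 Å too long, which counts as a hit. In propane the same contact ends as C8-H7 at 1.10 Å at the product end of the path. The third bond of the set starts as C8-C5 at 1.52 Å at the reactant end of the path. The saddle point shows C8-C5 at 2.07 Å at the transition state.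

How far each bond has come is a question of bond orders, and here bond orders are Wiberg bond orders in the IAO basis and charges are IAO charges, at B3LYP-D3(BJ)/def2-SVP. In the ring the calculation finds C8-H7 with a bond order of 0.43 at the transition state, O7-H7 with a bond order of 0.34 and C8-C5 with a bond order of 0.40. The three bonds that only change their order stand as C6-O7 with a bond order of 1.36, C6-N4 with a bond order of 1.26 and C5-N4 with a bond order of 1.46. Expressed as progress, C8-H7 has made 46% of its change in bond order, and O7-H7 has made 57% of its change in bond order. For the cleaving bond, C8-C5 has made 59% of its change in bond order, and on average the three forming and breaking bonds stand at 54% of their change in bond order. The spread among the changing bonds is summarised by a synchronicity of 0.92 at the transition state. As to where the saddle point lies along the path, the blind forecast that the transition state would be central holds: this is a central transition state.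

The charges on the carbon that receives the hydrogen are C8 with a charge of -0.08 e at the reactant end of the path and C8 with a charge of -0.22 e at the transition state. The migrating atom itself appears as H7 with a charge of 0.36 e at the reactant end of the path and H7 with a charge of 0.27 e at the transition state.

Energies remain, and a convention is needed for them: unless something else is named, an energy here is an electronic energy at ωB97M-V/def2-TZVP on geometries from B3LYP-D3(BJ)/def2-SVP in the gas phase, and a barrier is counted from the minimum at the reactant end of the path. Between its two ends the step has a reaction energy in electronic energy between the minima at the two ends of the path at ωB97M-V/def2-TZVP//B3LYP-D3(BJ)/def2-SVP in the gas phase that comes to 18.3 kcal/mol. The climb from the reactant minimum to the six-membered saddle point is a barrier in electronic energy above the minimum at the reactant end of the path at ωB97M-V/def2-TZVP//B3LYP-D3(BJ)/def2-SVP in the gas phase that comes to 64.0 kcal/mol. On that height, the blind forecast of 48.0 kcal/mol for the barrier in electronic energy above the minimum at the reactant end of the path at ωB97M-V/def2-TZVP//B3LYP-D3(BJ)/def2-SVP in the gas phase came out 16.0 kcal/mol too low.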